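`FC(F)[C:1]#[N+:7][S-:4].N#CC[N:9]=[CH2:8]`

Two bonds have to be made, C1-C8 and S4-N9, and none has to be broken outright, in the reaction `FC(F)[C:1]#[N+:7][S-:4].N#CC[N:9]=[CH2:8]>>N#CC[N:9]1[S:4][N:7]=[C:1](C(F)F)[CH2:8]1`. The step drawn here, read from left to right, is a 1,3-dipolar cycloaddition of a nitrile sulfide to an imine. This way round is one of two ways in which these two partners could add; calculation alone does not settle which way such partners take in an experiment. On the left stands the nitrile sulfide. Its C1 is drawn triple-bonded to N7, N7 carries a formal positive charge, and the terminal S4, attached to N7, carries a formal negative charge. C1 also bears a difluoromethyl group, whose carbon holds two fluorine atoms and one hydrogen. The partner is an imine with a double bond between N9 and C8. C8 is a methylene end, carrying two hydrogens, and N9 bears a cyanomethyl group, a methylene linked to a cyano group. On the right stands one neutral molecule with a five-membered ring, closed by the two new bonds and running N9, S4, N7, C1, C8. C8-N9 drops to a single bond. C1-N7, a triple bond on the left, is a double bond on the right. The formal charges on N7 and S4 are gone from the drawing. N9 now has three neighbours: S4, C8 and the methylene carbon of the cyanomethyl group. Both levels are run on one set of geometries, from B3LYP-D3(BJ)/def2-SVP; reaction energies are differences between the separate, relaxed molecules of the two sides; the energies are electronic, in the gas phase. This step's reaction energy is -37.9 kcal/mol at B3LYP-D3(BJ)/def2-SVP and -35.7 kcal/mol at B3LYP-D3(BJ)/def2-TZVP: the reaction energy shifts by +2.2 kcal/mol. For this class (69 counted steps), the median shift is +5.1 kcal/mol and eight of ten fall between +3.6 kcal/mol and +6.6 kcal/mol; not among those counted, this step lies under that span. For a further step in this class, add 5.1 kcal/mol to the value at B3LYP-D3(BJ)/def2-SVP, and the result estimates that step's reaction energy at B3LYP-D3(BJ)/def2-TZVP, give or take 1.5 kcal/mol, as far as that span reaches from the median; the margin tells how well the one level can stand in for the other in this class, not how accurate either is. On this step: -37.9 kcal/mol plus 5.1 kcal/mol gives -32.8 kcal/mol; the value computed at B3LYP-D3(BJ)/def2-TZVP is -35.7 kcal/mol, 2.9 kcal/mol away, outside the margin. With the geometries unchanged, a better level, ωB97M-V/def2-TZVP, gives this step a reaction energy of -47.0 kcal/mol.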